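Start with the frontier orbitals of the two molecules in `C[C:5]#[CH:4].COCO[BH:8]OCOC>>COCO[B:8](OCOC)/[CH:4]=[CH:5]/C`, where partner A is `[CH:4]#[C:5]C`, which bears C4 and C5, and partner B is `COCO[BH:8]OCOC`, which bears H8 and B8. Partner A has the HOMO of partner A at -7.3 eV at B3LYP-D3(BJ)/def2-SVP and the LUMO of partner A at 1.3 eV at B3LYP-D3(BJ)/def2-SVP. Partner B has the HOMO of partner B at -7.5 eV at B3LYP-D3(BJ)/def2-SVP and the LUMO of partner B at 0.8 eV at B3LYP-D3(BJ)/def2-SVP. Which way do electrons flow as the two meet? There are two ways to pair a filled orbital with an empty one, and the gap from the HOMO of partner B to the LUMO of partner A at B3LYP-D3(BJ)/def2-SVP, 8.8 eV, is larger than the gap from the HOMO of partner A to the LUMO of partner B at B3LYP-D3(BJ)/def2-SVP, 8.1 eV.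

As drawn, from left to right, this step is a hydroboration of an alkyne by a free monomeric borane, boron and hydrogen adding to one side over four centres.

Now read the drawing. C4 is the end carbon of the triple bond and carries one hydrogen of its own. C5 is the inner carbon and carries the methyl group. B8 carries two methoxymethoxy groups, each joined through oxygen, and its third neighbour is H8. Two bonds form, C4-B8 and C5-H8, and B8-H8 breaks. C4-C5 is drawn triple in partner A and double in the product, where boron sits on C4 and the former H8 sits on C5.

That leaves a few things open for a chemist looking at the drawing. By bond order is meant the Wiberg bond order in the IAO basis, by charge the IAO charge, at B3LYP-D3(BJ)/def2-SVP. Do boron and hydrogen reach their new carbons at the same pace? How far along is the saddle point between the two ends? And what does the whole change cost?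

The optimised saddle point has a single imaginary frequency of 665i cm-1 and lengths of 1.73 Å for C4-B8 and 1.70 Å for C5-H8 and 1.27 Å for B8-H8 at the transition state. The same three bonds at their end points are a B8-H8 distance of 1.20 Å at the reactant end of the path, a C4-B8 distance of 1.56 Å at the product end of the path and a C5-H8 distance of 1.10 Å. Turning to bond orders, the bond order of C4-B8 at the transition state, 0.59, is larger than that of C5-H8, 0.18. Measured as progress, C4-B8 has covered 58% of the way to its product bond order at the transition state, C5-H8 has covered 19% of the way to its product bond order, and B8-H8 has covered 29% of the way to its product bond order. Along the path C5-H8 lags behind C4-B8. Which atom does the moving in the imaginary mode? Here, of the stretching of the three forming and breaking bonds in the imaginary mode, C5-H8 makes up 85%. Placing the saddle point on the path, the transition state is early, and the path runs in one stage.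

Now for the cost. Unless something else is named, barriers are counted from the complex of the two partners and given in electronic energy, in the gas phase, at M06-2X/def2-TZVP//B3LYP-D3(BJ)/def2-SVP. The calculation gives a 31.3 kcal/mol barrier in electronic energy above the complex of the two partners at M06-2X/def2-TZVP//B3LYP-D3(BJ)/def2-SVP in the gas phase. What does it take to bend each partner into shape? In this case, the electronic distortion energy of partner B at B3LYP-D3(BJ)/def2-SVP in the gas phase, 34.2 kcal/mol, is larger than that of partner A, 10.1 kcal/mol. Against that stands an electronic interaction energy of -19.6 kcal/mol between the two distorted partners at the transition state at B3LYP-D3(BJ)/def2-SVP in the gas phase.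

Where does the step end? The path closes with a -41.5 kcal/mol reaction energy in electronic energy between the minima at the two ends of the path at M06-2X/def2-TZVP//B3LYP-D3(BJ)/def2-SVP in the gas phase.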